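Both members carry the same skeleton, `C[C:6](C)=[N:1]O[C:4](O)=[O:9]` and `C[C:6](C)=[N:1]O[CH:4]=[O:9]`. An imine carbon C6 with two methyl groups is double-bonded to N1, N1 bears an oxygen, and that oxygen bears the carbonyl C4 with its oxygen O9. The one group that varies sits on C4 itself, an atom that gains a bond: a hydroxy group in one member, a hydrogen in the other.

What must happen? C4-N1 forms and C6-O9 forms, and the four reacting atoms make a ring of four. The double bonds C4-O9 and C6-N1 each drop to a single bond. The product of the hydroxy member is `CC1(C)OC2(O)ON12`, with a three-membered ring fused onto the four-membered one.

Which member would one back from the drawings alone? The forecaster reasoned that a hydroxy group on C4 should feed its lone pair into the carbonyl and stabilise the reactant. It reasoned that this help would be lost once C4 becomes tetrahedral, and that C4 should also be a poorer target for N1. The forecaster expected the hydrogen member to have the lower barrier, by a moderate margin.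

An energy is needed now: what follows is electronic energy at ωB97M-V/def2-TZVP on geometries from B3LYP-D3(BJ)/def2-SVP in the gas phase wherever nothing else is named, with each barrier counted from the minimum at the reactant end of the path. On the two barriers, the blind forecast that the hydrogen member would have the lower barrier does not hold: the barrier in electronic energy above the minimum at the reactant end of the path at ωB97M-V/def2-TZVP//B3LYP-D3(BJ)/def2-SVP in the gas phase for the hydrogen member, 64.5 kcal/mol, is higher than that for the hydroxy member, 57.7 kcal/mol. From one member to the other, the calculation gives that the barrier in electronic energy above the minimum at the reactant end of the path at ωB97M-V/def2-TZVP//B3LYP-D3(BJ)/def2-SVP in the gas phase of the hydroxy member lies 6.8 kcal/mol below that of the hydrogen member. On the size of the gap, the blind forecast of 5.0 kcal/mol for the gap by which the hydrogen member would lie below the other, both barriers taken in electronic energy above the minimum at the reactant end of the path at ωB97M-V/def2-TZVP//B3LYP-D3(BJ)/def2-SVP in the gas phase, came out 11.8 kcal/mol too large.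

The varied group stands on C4. The bond to ask about next is C4-N1. The calculation finds that C4-N1 at the transition state of the hydrogen member, 1.52 Å, is shorter than that bond at the transition state of the hydroxy member, 1.93 Å. For the other new bond, it finds that C6-O9 at the transition state of the hydroxy member, 1.55 Å, is shorter than that bond at the transition state of the hydrogen member, 2.13 Å.

How far has each bond come? Here bond orders are Wiberg bond orders in the IAO basis, at B3LYP-D3(BJ)/def2-SVP. In one member C4-N1 is further along than C6-O9 at the transition state of the hydrogen member, and in the other C6-O9 is further along than C4-N1 at the transition state of the hydroxy member. Averaged over both new bonds, the mean share of their change in bond order that the two forming bonds have made at the transition state of the hydrogen member, 55%, and that at the transition state of the hydroxy member, 57%, are about the same, and the transition state is central in both members. On evenness, the calculation finds that the synchronicity at the transition state of the hydrogen member, 0.61, is larger than that at the transition state of the hydroxy member, 0.54.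

Where does the step end? The calculation gives that the reaction energy in electronic energy between the minima at the two ends of the path at ωB97M-V/def2-TZVP//B3LYP-D3(BJ)/def2-SVP in the gas phase for the hydrogen member, 35.4 kcal/mol, is lower than that for the hydroxy member, 39.4 kcal/mol.

And the bond lengths at the transition state?

In this pair the lower barrier in electronic energy above the minimum at the reactant end of the path at ωB97M-V/def2-TZVP//B3LYP-D3(BJ)/def2-SVP in the gas phase goes with the shorter C6-O9 distance at the transition state.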